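The first molecule, `C/[N+:1]([CH2-:2])=[CH:3]/c1ccc(F)cc1`, has a methyl group on N1, which carries the formal positive charge and is joined to both C2 and C3. C2 is a methylene end with the formal negative charge, and C3 bears one hydrogen and a fluorophenyl ring. The second molecule, `FC[C:8]#[CH:6]`, is an alkyne: C6 is the terminal carbon with its one hydrogen, and C8 carries the fluoromethyl group. Each molecule has one substituted and one unsubstituted reacting carbon. The product of either pairing holds a ring of five atoms: N1, C2, C3 and the two former alkyne carbons.

Two pairings are open. On the substituted carbon at substituted carbon path, `C/[N+:1]([CH2-:2])=[CH:3]/c1ccc(F)cc1.FC[C:8]#[CH:6]>>C[N:1]1[CH2:2][CH:6]=[C:8](CF)[C@@H:3]1c1ccc(F)cc1`, C3-C8 and C2-C6 form, and the fluorophenyl ring and the fluoromethyl group end up on neighbouring ring atoms. On the substituted carbon at unsubstituted carbon path, `C/[N+:1]([CH2-:2])=[CH:3]/c1ccc(F)cc1.FC[C:8]#[CH:6]>>C[N:1]1[CH2:2][C:8](CF)=[CH:6][C@H:3]1c1ccc(F)cc1`, C3-C6 and C2-C8 form, and the two groups end up on C3 and C8, with C6 between them. In the same step on each path, C3-N1 drops to a single bond and the triple bond between C6 and C8 becomes a ring double bond. On each path the reacting atoms of the transition state form a ring of five atoms.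

From these structures the forecaster reasoned that C3 at C6 would keep the fluorophenyl ring and the fluoromethyl group on opposite sides of the forming ring. The forecaster argued that C3 at C8 would bring the ring and the group onto adjacent carbons at the transition state, and that this contact would raise that saddle. The forecaster expected that the substituted carbon at unsubstituted carbon path would have the lower barrier.

Energies are given in electronic energy at ωB97M-V/def2-TZVP//B3LYP-D3(BJ)/def2-SVP in the gas phase and a barrier is counted from the separated molecules, unless something else is named. On the height of the two saddle points, the blind forecast that the substituted carbon at unsubstituted carbon path would have the lower barrier does not hold: the barrier in electronic energy above the separated molecules at ωB97M-V/def2-TZVP//B3LYP-D3(BJ)/def2-SVP in the gas phase on the substituted carbon at substituted carbon path, -0.8 kcal/mol, and that on the substituted carbon at unsubstituted carbon path, -0.9 kcal/mol, are about the same. In direct comparison, the barrier in electronic energy above the separated molecules at ωB97M-V/def2-TZVP//B3LYP-D3(BJ)/def2-SVP in the gas phase of the substituted carbon at unsubstituted carbon path and that of the substituted carbon at substituted carbon path lie 0.1 kcal/mol apart, which counts as about the same. On these energies, the substituted carbon at unsubstituted carbon path and the substituted carbon at substituted carbon path lie too close to name a winner.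

The next question is how far the new bonds have come at each saddle point, and how evenly. For the bonding, by bond order is meant the Wiberg bond order in the IAO basis, by charge the IAO charge, at B3LYP-D3(BJ)/def2-SVP. The transition state is early in both paths. As for the forming bonds, the mean share of their change in bond order that the two forming bonds have made at the transition state of the substituted carbon at substituted carbon path, 19%, and that at the transition state of the substituted carbon at unsubstituted carbon path, 19%, are about the same. A further question is how evenly the two forming bonds share that progress. The synchronicity at the transition state of the substituted carbon at unsubstituted carbon path, 0.99, is larger than that at the transition state of the substituted carbon at substituted carbon path, 0.77. C3-C6 and C2-C8 are about equally far along at the transition state of the substituted carbon at unsubstituted carbon path.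

Next comes the methylene end, which bonds to C6 on one path and to C8 on the other. The charge on C2 at the transition state of the substituted carbon at unsubstituted carbon path, -0.29 e, is more negative than that at the transition state of the substituted carbon at substituted carbon path, -0.26 e. At the aryl-bearing end, the calculation has C3 with a charge of -0.14 e at the transition state of the substituted carbon at substituted carbon path and C3 with a charge of -0.12 e at the transition state of the substituted carbon at unsubstituted carbon path.

The two ring products complete the fork. The reaction energy in electronic energy between the separate, relaxed molecules of the two sides at ωB97M-V/def2-TZVP//B3LYP-D3(BJ)/def2-SVP in the gas phase on the substituted carbon at substituted carbon path, -89.7 kcal/mol, is lower than that on the substituted carbon at unsubstituted carbon path, -88.4 kcal/mol. Last comes the pair of barriers on a second footing: the barrier in electronic energy above the separated molecules at B3LYP-D3(BJ)/def2-SVP in the gas phase on the substituted carbon at substituted carbon path, -3.2 kcal/mol, and that on the substituted carbon at unsubstituted carbon path, -2.5 kcal/mol, are about the same.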